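A: Read the drawing first: `COc1ccc([C:8](=[O:2])[Si:4](C)(C)C)cc1>>COc1ccc([C:8][O:2][Si:4](C)(C)C)cc1`. On the left, C8 carries the ring with its para methoxy group, a double bond to O2, and Si4, and Si4 carries three methyl groups.

B: And on the right?

A: Si4 is bonded to O2, and C8 has two neighbours, the ring and O2.

B: Which bonds change, then?

A: Si4-O2 forms, Si4-C8 breaks, and C8-O2 drops to a single bond.

As drawn, from left to right, this step is a 1,2-shift of silicon from carbon to oxygen in an acylsilane.

B: What would one expect of the energy from the structures alone?

A: The forecaster reasoned that silicon would prefer oxygen over carbon. It expected the lost carbonyl double bond and the divalent carbon to weigh against that. The forecaster reasoned that donation from O2 and from the ring should help C8. The forecaster concluded that the step should be uphill all the same.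

B: And the saddle point?

A: The forecaster pictured silicon bridging C8 and O2. It thought silicon would tolerate that bridging. The forecaster concluded that the saddle point should lie above the product.

B: How high does it lie?

A: Barriers are counted from the reactant at its lowest located minimum; unless something else is named they are given in electronic energy, in the gas phase, at ωB97M-V/def2-TZVP//B3LYP-D3(BJ)/def2-SVP. The calculation has a barrier of 27.4 kcal/mol in electronic energy above the reactant at its lowest located minimum at ωB97M-V/def2-TZVP//B3LYP-D3(BJ)/def2-SVP in the gas phase. The blind forecast of 31.0 kcal/mol for the barrier in electronic energy above the reactant at its lowest located minimum at ωB97M-V/def2-TZVP//B3LYP-D3(BJ)/def2-SVP in the gas phase lies 3.6 kcal/mol over the calculated value.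

B: What does zero-point energy make of it?

A: With that term the step faces a barrier of 26.4 kcal/mol in electronic energy with zero-point energy above the reactant at its lowest located minimum at ωB97M-V/def2-TZVP//B3LYP-D3(BJ)/def2-SVP in the gas phase.

B: And enthalpy?

A: That quantity is the heat taken up at constant pressure on going from reactant to saddle point. Here the step faces a barrier of 26.0 kcal/mol in enthalpy above the reactant at its lowest located minimum at ωB97M-V/def2-TZVP//B3LYP-D3(BJ)/def2-SVP in the gas phase.

B: Free energy next?

A: The harmonic treatment yields a barrier of 26.9 kcal/mol in free energy (harmonic, 1 atm) above the reactant at its lowest located minimum at ωB97M-V/def2-TZVP//B3LYP-D3(BJ)/def2-SVP in the gas phase.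

B: And the low modes?

A: Grimme's treatment yields a barrier of 26.8 kcal/mol in free energy (low modes after Grimme, 1 atm) above the reactant at its lowest located minimum at ωB97M-V/def2-TZVP//B3LYP-D3(BJ)/def2-SVP in the gas phase.

B: What about the standard state?

A: The harmonic treatment then yields a barrier of 26.9 kcal/mol in free energy (harmonic, 1 M) above the reactant at its lowest located minimum at ωB97M-V/def2-TZVP//B3LYP-D3(BJ)/def2-SVP in the gas phase. Grimme's treatment yields a barrier of 26.8 kcal/mol in free energy (low modes after Grimme, 1 M) above the reactant at its lowest located minimum at ωB97M-V/def2-TZVP//B3LYP-D3(BJ)/def2-SVP in the gas phase.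

B: Where does the step lead?

A: The calculation reaches a reaction energy in electronic energy between the separate, relaxed molecules of the two sides at ωB97M-V/def2-TZVP//B3LYP-D3(BJ)/def2-SVP in the gas phase that comes to 21.1 kcal/mol. The blind forecast of 23.0 kcal/mol for the reaction energy in electronic energy between the separate, relaxed molecules of the two sides at ωB97M-V/def2-TZVP//B3LYP-D3(BJ)/def2-SVP in the gas phase lies 1.9 kcal/mol over the calculated value and counts as a hit. The path has a reaction energy in electronic energy between the minima at the two ends of the path at ωB97M-V/def2-TZVP//B3LYP-D3(BJ)/def2-SVP in the gas phase that comes to 21.1 kcal/mol. It also has a reaction energy in electronic energy between the minima at the two ends of the path at B3LYP-D3(BJ)/def2-SVP in the gas phase that comes to 27.6 kcal/mol.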